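The question is which bonds this step makes and breaks, and where the step stands within its class. In `C[Si](C)(C)c1ccc[n:4]c1.[CH2:2]1[O:9][O:6]1>>C[Si](C)(C)c1ccc[n+:4]([O-:9])c1.[CH2:2]=[O:6]`, each ring neighbour of N4 carries a hydrogen, and the trimethylsilyl group stands on the ring carbon next but one to N4. As drawn, from left to right, this step is an oxidation of a pyridine at nitrogen to its N-oxide by a dioxirane. The left side holds two molecules. The first is a six-membered ring with one nitrogen. N4 is that nitrogen, uncharged and bonded to its two ring carbons alone. The second molecule, the dioxirane, is a three-membered ring. C2 is its methylene carbon, bonded to both O9 and O6, and O9 and O6 are bonded to each other. The right side also holds two molecules: the oxidised pyridine and formaldehyde. The new N4-O9 bond stands in the oxidised pyridine, with a formal positive charge on N4 and a formal negative charge on O9. O9 passes from the dioxirane to N4. The O9-O6 bond is gone, and the O9-C2 bond is gone as well. Formaldehyde consists of C2, its two hydrogens and O6. The O6-C2 bond rises to a double bond. Reaction energies are differences between the separate, relaxed molecules of the two sides; the geometries come from B3LYP-D3(BJ)/def2-SVP and stay the same at both levels; the comparison is of electronic energies in the gas phase. For this step the calculation gives a reaction energy of -35.3 kcal/mol at B3LYP-D3(BJ)/def2-SVP and of -28.3 kcal/mol at ωB97M-V/def2-TZVP: a shift of +7.0 kcal/mol. Over 36 counted steps of this class, the median shift is +6.8 kcal/mol, with eight of ten between +6.2 kcal/mol and +7.7 kcal/mol; not among those counted, this step lies inside that span. On a further step of the class, the estimate of the reaction energy at ωB97M-V/def2-TZVP is the value at B3LYP-D3(BJ)/def2-SVP plus 6.8 kcal/mol, with a margin of 0.9 kcal/mol, as far as that span reaches from the median; the margin tells how well the one level can stand in for the other in this class, not how accurate either is. Worked on this step, -35.3 kcal/mol plus 6.8 kcal/mol makes -28.5 kcal/mol; at ωB97M-V/def2-TZVP the calculation gives -28.3 kcal/mol, a gap of 0.2 kcal/mol, inside the margin; the rule aside, 7.0 kcal/mol separates the value at B3LYP-D3(BJ)/def2-SVP from the value at ωB97M-V/def2-TZVP.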